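`Fc1ccccc1[C:7]#[N+:2][S-:8].c1cc([C:1]#[CH:4])co1`

Let us begin with what stays put in both reactions. The alkyne partner is one and the same molecule, `[CH:4]#[C:1]c1ccoc1`, with C1 bearing the furan ring and C4 bearing the terminal hydrogen. The other partner always brings the chain C7, N2, S8, and it meets the alkyne in the same way: C7-C4 forms and S8-C1 forms in the same step. Written out for the 2-fluorophenyl member, the reaction is `Fc1ccccc1[C:7]#[N+:2][S-:8].c1cc([C:1]#[CH:4])co1>>Fc1ccccc1-[c:7]1[n:2][s:8][c:1](-c2ccoc2)[cH:4]1`. Both products carry a new ring that holds C7, N2, S8, C1 and C4.

What changes is one group, the one on C7. In one reaction it is 2-fluorophenyl, in `Fc1ccccc1[C:7]#[N+:2][S-:8]`; in the other it is (methoxycarbonyl)methyl, in `COC(=O)C[C:7]#[N+:2][S-:8]`. C7 is itself a reacting atom, and it gains the new bond to C4. The varied group therefore stands directly on one end of a forming bond, while S8 sits at the other end of the chain. What does this swap do to the barrier? What happens at C7-C4, the bond on the changed atom? What happens at S8-C1? And where does each reaction end?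

We need a convention for the energies, and here it is: energies are given in electronic energy at ωB97M-V/def2-TZVP//B3LYP-D3(BJ)/def2-SVP in the gas phase, unless something else is named, and a barrier is counted from the separated molecules. Across the swap, going from the 2-fluorophenyl member to the (methoxycarbonyl)methyl member lowers the barrier in electronic energy above the separated molecules at ωB97M-V/def2-TZVP//B3LYP-D3(BJ)/def2-SVP in the gas phase by 1.2 kcal/mol, from 11.8 kcal/mol to 10.6 kcal/mol.

Now we turn to the two transition states. For the bonds, by bond order is meant the Wiberg bond order in the IAO basis, at B3LYP-D3(BJ)/def2-SVP. We ask about C7-C4, then about S8-C1, then about how evenly the pair runs. In the calculation, the two members are about the same in the mean share of their change in bond order that the two forming bonds have made, the share of its change in bond order that C7-C4 has made, the share of its change in bond order that S8-C1 has made and the synchronicity, all at the transition state. As for the place of the saddle point on the path, the transition state is early in both members.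

Where does each reaction end, once the ring has closed? Comparing the two sides, the reaction energy in electronic energy between the separate, relaxed molecules of the two sides at ωB97M-V/def2-TZVP//B3LYP-D3(BJ)/def2-SVP in the gas phase for the 2-fluorophenyl member, -87.3 kcal/mol, is higher than that for the (methoxycarbonyl)methyl member, -88.9 kcal/mol.

We close on the two barriers from the method that produced the geometries: the barrier in electronic energy above the separated molecules at B3LYP-D3(BJ)/def2-SVP in the gas phase for the 2-fluorophenyl member, 7.7 kcal/mol, is higher than that for the (methoxycarbonyl)methyl member, 5.2 kcal/mol.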